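How high is the barrier for this ring to move? I turn to the drawing. Here is the molecule: `[OH:1][C@@H:3]1[C@H:6]([CH2:5][CH2:2][CH2:7][CH2:4]1)[n:8]1nc(Oc2nccc(c2)C(F)(F)F)c2c(N)ncnc21`. I start with the moving part, the carbon ring C6-C5-C2-C7-C4-C3. C5, C2, C7 and C4 each carry only hydrogens. C3 holds the hydroxyl, O1. C6 holds N8, and N8 belongs to a pyrazole fused to a pyrimidine. That pyrimidine carries an amino group. A pyrazole carbon holds an ether oxygen, and this oxygen leads to a pyridine bearing a trifluoromethyl group. C6 and C3 are bonded, and their two groups sit side by side on the ring. I see that no bond forms or breaks here, and the start and end are drawn alike. What happens here is a cyclohexane ring passing out of its chair. The chair is the one in which N8 on C6 is equatorial and O1 on C3 is equatorial. The energies and geometries were taken from a neural network potential named OrbMol v2. Before I open the energies, I go back to the blind forecast.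

The forecaster took the starting chair as the best arrangement this ring can have, with the large fused group on N8 free of axial contacts and the hydroxyl on C3 able to donate a hydrogen bond to a nearby ring nitrogen. It began from the parent ring and treated the aryloxy and trifluoromethylpyridine end as remote, a passive passenger that added nothing directly. It reasoned that a twist-boat could be chosen with both groups pseudo-equatorial, which spared the end form serious axial contacts. The torsion between N8 and O1 could stay near gauche, and that largely kept the hydrogen bond. Relief of gauche repulsion and a weakened hydrogen bond pulled in opposite directions, and the forecaster took them as roughly cancelling, which left the end form near the parent value. It placed the barrier slightly above the parent value, because flattening the ring near C6 and C3 pushed the two groups toward eclipsing or strained the hydrogen bond.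

Now I turn to the calculation. The potential stands in for ωB97M-V/def2-TZVPD. A chair lies at the start and a boat-like form at the end. I read the ring geometry first. The ring's puckering amplitude reads 0.58 Å at the saddle point, against 0.57 Å in the chair and 0.77 Å in the boat-like form. Then I follow the energy. The scale is gas-phase electronic energy, from the starting form. The path from the chair passes over a saddle point 10.1 kcal/mol above the start. The path began from a single initial conformer. I set the forecast beside that figure. On the barrier the forecaster said 11.0 kcal/mol, which is 0.9 kcal/mol too high. Next I go to the end of the path. Counted from the start, the final form is 5.6 kcal/mol higher. Looking from the boat-like form, I find a barrier of 4.5 kcal/mol for the way back. I make the second comparison. The guess for the end minus the start, 5.8 kcal/mol, was 0.2 kcal/mol too high. I mark where the path ends. The inverted chair lies beyond this step and was left out.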